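Which bonds change in the step `COC(=O)[N:1]=[N+:5]=[N-:6].C[CH:7]=[CH2:2]>>COC(=O)[N:1]1[N:5]=[N:6][C@H:7](C)[CH2:2]1`, and what stands at its reacting atoms?

In the azide `COC(=O)[N:1]=[N+:5]=[N-:6]`, N1 bears the methoxycarbonyl group, N5 is the central nitrogen with a formal positive charge, and N6 is the terminal nitrogen with a formal negative charge. The alkene `[CH2:2]=[CH:7]C` has a methyl group and one hydrogen on C7, and C2 is its methylene end.

As drawn, from left to right, this step is a 1,3-dipolar cycloaddition of an azide to an alkene.

Two bonds form. N1-C2 forms between the nitrogen bearing the methoxycarbonyl group and the methylene end. N6-C7 forms between the terminal nitrogen and the carbon bearing the methyl group. N1-N5 drops to a single bond. C2-C7 drops to a single bond. The product `COC(=O)[N:1]1[CH2:2][C@@H:7](C)[N:6]=[N:5]1` is a five-membered ring of N1, N5, N6, C7 and C2, and the formal charges on N5 and N6 are absent from it. C7 is drawn as a stereocentre in this ring.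

Every barrier here is an electronic energy at B3LYP-D3(BJ)/def2-SVP; every structure stays as optimised in the gas phase; a solvent model changes the energy alone; a barrier is counted from the separated molecules. From the gas phase to a conductor-like polarizable continuum model of toluene this step's barrier goes from 13.9 kcal/mol to 14.3 kcal/mol, a shift of +0.4 kcal/mol with the change of medium. Taking the 759 counted steps of the class together, eight of ten shifts lie from +0.4 kcal/mol to +1.6 kcal/mol, around a median of +0.9 kcal/mol; this step is one of the counted; it lies at the lower edge of that span. Where a further step of this class comes in, the class's rule gives that step's barrier in the conductor-like model of toluene as the one in the gas phase plus 0.9 kcal/mol, the margin being 0.7 kcal/mol, the span's greatest distance from the median; the margin tells how well the one medium's barrier can stand in for the other's, nothing on the continuum model's accuracy; more than half of the median shift is margin here (0.7 kcal/mol of 0.9 kcal/mol): the direction carries to a further step, the size much less so. This step's barrier by the rule is 13.9 kcal/mol plus 0.9 kcal/mol, which is 14.8 kcal/mol, while the conductor-like model of toluene gives 14.3 kcal/mol, and that leaves 0.5 kcal/mol, inside the margin; the barrier in the gas phase, left as it is, lies 0.4 kcal/mol from the value computed in the conductor-like model of toluene: nearer than the rule's estimate. B3LYP-D3(BJ)/def2-SVP puts this step's gas-phase barrier too low: on the same geometries ωB97M-V/def2-TZVP gives 21.1 kcal/mol.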